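The question asks how high the barrier of the step below is, how long the two changing ring bonds are at the transition state, and where that transition state lies on the path.

The forecaster could see the structures, the bonds that change, the level and the medium, and it could see no number from the calculation. The step as drawn is `Fc1ccc(-[n:1]2[n:7][cH:6][n:5][n:8]2)cc1>>Fc1ccc([N-:1][N+:7]#[CH:6])cc1.[N:5]#[N:8]`. The step drawn here, read from left to right, is a loss of dinitrogen from a 2-substituted tetrazole to a nitrile imine.

The reactant `Fc1ccc(-[n:1]2[n:7][cH:6][n:5][n:8]2)cc1` has a five-membered ring of four nitrogens and one carbon, with a fluorophenyl group on one of the nitrogens. Reading the labels, N1 carries the aryl group and is bonded to N7 and N8. C6 carries the hydrogen and sits between N7 and N5. Two ring bonds break, C6-N5 and N1-N8. N5 and N8 leave as `N#N`, and the fragment `[CH:6]#[N+:7][N-:1]c1ccc(F)cc1` stays behind with a formal negative charge on N1 and a formal positive charge on N7.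

The forecaster reasoned that a delocalised ring would give way to a high-energy dipole, and it judged that the departing dinitrogen would offset this only partly. It expected the aryl group on N1 to help by delocalising the developing negative charge, and it thought the para fluorine would help slightly in the same sense. The forecaster concluded that these two effects should keep the barrier down.

For the geometry, both breaking bonds should stretch beyond their lengths in the ring. The forecaster expected C6-N5 to be the longer of the two, since it thought carbon-nitrogen sigma bonds would stretch more easily here (a mistaken premise, as nitrogen-nitrogen sigma bonds are generally the weaker) and the ring would open preferentially at the carbon end. It expected N1-N8 to stay shorter because of partial conjugation with the aryl-bearing nitrogen. The forecaster judged from the stretching of these bonds that the transition state would be central.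

Now the calculation, beginning with the energies. Here the level is ωB97M-V/def2-TZVP//B3LYP-D3(BJ)/def2-SVP in the gas phase, energies are told in electronic energy and a barrier is measured from the minimum at the reactant end of the path, save where something else is named. The step as a whole carries a reaction energy of 20.5 kcal/mol between the minima at the two ends of the path, in electronic energy at ωB97M-V/def2-TZVP//B3LYP-D3(BJ)/def2-SVP in the gas phase. The climb from the ring to the saddle point comes out as a barrier that comes to 48.3 kcal/mol above the minimum at the reactant end of the path, in electronic energy at ωB97M-V/def2-TZVP//B3LYP-D3(BJ)/def2-SVP in the gas phase. The blind forecast of 43.0 kcal/mol for the barrier in electronic energy above the minimum at the reactant end of the path at ωB97M-V/def2-TZVP//B3LYP-D3(BJ)/def2-SVP in the gas phase lies 5.3 kcal/mol under the calculated value.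

The saddle point itself has a single imaginary frequency of 478i cm-1. Its geometry comes next, one ring bond at a time. The optimised reactant has C6-N5 measuring 1.35 Å at the reactant end of the path, and the saddle point has C6-N5 measuring 1.77 Å at the transition state. The forecast of 2.05 Å for C6-N5 is 0.28 Å longer than the calculated value.

The second ring bond starts with N1-N8 measuring 1.33 Å at the reactant end of the path, and next comes N1-N8 measuring 2.29 Å at the transition state. The forecast of 1.95 Å for N1-N8 is 0.34 Å shorter than the calculated value.

The remaining question concerns the position of the transition state on the path, and bond orders speak to it. By bond order is meant the Wiberg bond order in the IAO basis, by charge the IAO charge, at B3LYP-D3(BJ)/def2-SVP. The calculation shows C6-N5 with a bond order of 0.55 at the transition state and N1-N8 with a bond order of 0.26. Within the ring, the two other bonds on the list stand with C6-N7 with a bond order of 1.88 and N8-N5 with a bond order of 2.56. The path runs in two stages through a single transition state, with no minimum between them. Along the path N1-N8 changes before C6-N5. The motion through the saddle point divides as follows: C6-N5 makes up 94% of the stretching of the two breaking bonds in the imaginary mode, and N1-N8 makes up 6% of the stretching of the two breaking bonds in the imaginary mode. The path has a synchronicity of 0.86 at the transition state. C6-N5 has made 60% of its change in bond order at the transition state, and N1-N8 has made 80% of its change in bond order. The two breaking bonds have made 70% of their change in bond order on average. The blind forecast that the transition state would be central does not hold: this is a late transition state.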